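On seeing `C[C:8](C)=[N+:1]=[N-:9].CC(C)(C)[C:7]#[C:3]C>>CC(C)(C)[C:7]1=[C:3](C)[N:9]=[N:1][C:8]1(C)C`, the forecaster judged that the diazo carbon C8 with its two methyl groups would be the electron-rich end of the dipole. The step drawn here, read from left to right, is a 1,3-dipolar cycloaddition of a diazo compound to an alkyne. In this step partner A is `C[C:8](C)=[N+:1]=[N-:9]`, which bears N1, C8 and N9, and partner B is `C[C:3]#[C:7]C(C)(C)C`, which bears C3 and C7.

The drawing shows what has to change. C8 carries two methyl groups, C7 carries a tert-butyl group and C3 carries a methyl group. The new bond C8-C7 forms at one end of the dipole and the new bond N9-C3 forms at the other. C8-N1 drops to a single bond. The product ring holds five atoms, C8, C7, C3, N9 and N1, with a double bond between C7 and C3 and another between N9 and N1.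

The forecaster assumed that the alkyne carried no activating group. It reasoned that the main flow of electrons should run from the dipole into the antibonding orbital of the alkyne. That flow should make C8-C7 the more advanced of the two forming bonds. Against this, the forecaster argued that a fully substituted C8 meeting a C7 with a tert-butyl group would keep that bond longer than in a plainer case. It expected the same load to push the barrier up. The forecaster judged that N9-C3 would carry a lighter load and would trail on electronic grounds. Both forming bonds were expected to end up of like length, with C8-C7 marginally the shorter.

On the barrier, the forecaster reasoned that a dialkyl diazo compound would be a reactive dipole and that an unactivated internal alkyne would be a poor partner. It reasoned that the reaction would lose much entropy. From these points the forecaster inferred a definite figure for the climb above the complex. The forecaster reasoned that a strongly exergonic step should avoid a late saddle point. It pictured both forming bonds still distant from their final lengths, and it concluded that the transition state would be central.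

Now to the calculation, beginning with the separate partners. Partner A has the HOMO of partner A at -5.4 eV at B3LYP-D3(BJ)/def2-SVP and the LUMO of partner A at -1.0 eV at B3LYP-D3(BJ)/def2-SVP. Partner B has the HOMO of partner B at -6.8 eV at B3LYP-D3(BJ)/def2-SVP and the LUMO of partner B at 1.4 eV at B3LYP-D3(BJ)/def2-SVP. Set side by side, the gap from the HOMO of partner B to the LUMO of partner A at B3LYP-D3(BJ)/def2-SVP, 5.7 eV, is smaller than the gap from the HOMO of partner A to the LUMO of partner B at B3LYP-D3(BJ)/def2-SVP, 6.8 eV. From these partners to the ring, along the path the bonds change in one stage.

The next structure to read is the transition state. Its geometry has C8-C7 measuring 2.42 Å at the transition state. The forecast of 2.25 Å for C8-C7 is 0.17 Å shorter than the calculated value. The nitrogen end of the dipole comes next, with N9-C3 measuring 2.23 Å. For this second contact, the forecast of 2.30 Å for N9-C3 is 0.07 Å longer than the calculated value and counts as a hit. The guess that C8-C7 would be marginally the shorter forming bond does not hold: at the transition state it is the longer. The finished ring has C8-C7 measuring 1.52 Å at the product end of the path and N9-C3 measuring 1.43 Å.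

The next question is how high the transition state stands. Energies are given in free energy (harmonic, 1 M) at ωB97M-V/def2-TZVP//B3LYP-D3(BJ)/def2-SVP in the gas phase and a barrier is counted from the complex of the two partners, unless something else is named. Solvent comes in first. At B3LYP-D3(BJ)/def2-SVP, in electronic energy, the SMD (solvation model based on density) continuum model of acetonitrile in place of the gas phase raises the barrier, counted from the complex of the two partners, by 1.6 kcal/mol. At B3LYP-D3(BJ)/def2-SVP, in electronic energy, the SMD (solvation model based on density) continuum model of toluene in place of the gas phase moves the barrier, counted from the complex of the two partners, by 0.8 kcal/mol: the two values count as about the same. Then the height itself. In the calculation, the barrier in free energy (harmonic, 1 M) above the complex of the two partners in the gas phase, always with the saddle point and the minima on both sides as optimised at B3LYP-D3(BJ)/def2-SVP, comes to 26.4 kcal/mol at B3LYP-D3(BJ)/def2-SVP, 27.7 kcal/mol at M06-2X/6-31G(d), 26.1 kcal/mol at PBE0-D3(BJ)/def2-SVP, 30.4 kcal/mol at ωB97X-D/def2-TZVP and 28.1 kcal/mol at ωB97M-V/def2-TZVP. The blind forecast of 24.0 kcal/mol for the barrier in free energy (harmonic, 1 M) above the complex of the two partners at ωB97M-V/def2-TZVP//B3LYP-D3(BJ)/def2-SVP in the gas phase lies 4.1 kcal/mol under the calculated value. The finished step comes out with a -40.1 kcal/mol reaction energy between the minima at the two ends of the path, in free energy (harmonic, 1 M) at ωB97M-V/def2-TZVP//B3LYP-D3(BJ)/def2-SVP in the gas phase.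

Back at the transition state, the electrons can be followed as well. By bond order is meant the Wiberg bond order in the IAO basis, by charge the IAO charge, at B3LYP-D3(BJ)/def2-SVP. Charge moves between the partners on the way up: partner A has given up 0.09 e of charge at the transition state, and partner B has taken up 0.09 e of charge at the transition state. The two new contacts show a C8-C7 bond order of 0.26 at the transition state and an N9-C3 bond order of 0.27. The bonds already present in the partners show a C8-N1 bond order of 1.29, a C7-C3 bond order of 2.50 and an N1-N9 bond order of 2.26. How far have the new contacts come? C8-C7 has made 27% of its change in bond order, and N9-C3 has made 25% of its change in bond order. On average the two forming bonds stand at 26% of their change in bond order. On the look of this structure, the blind forecast that the transition state would be central does not hold: the saddle point is early.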